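I start from the drawing: `CC[C:3](C(=[OH+])/[CH:2]=[CH:8]/Cl)=[CH2:9]>>CC[C+:3]1C(O)=[CH:2][C@H:8](Cl)[CH2:9]1`. C3 carries an ethyl group and is double-bonded to the methylene end C9. C3 is also bonded to the carbon that holds the protonated oxygen, and that carbon is joined to C2 on its other side. C2 is double-bonded to C8, and C8 carries the chlorine. On the left the positive charge is on the oxygen. On the right it is on C3, and the oxygen is a hydroxyl group. The new bond is C9-C8. C9-C3 drops to a single bond, and so does C2-C8, while the bond between C2 and the carbon that holds the oxygen rises to a double bond. The drawn product holds a five-membered ring.

As drawn, from left to right, this step is a Nazarov cyclisation.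

How high is the barrier? From which point do I count it? How far does the number move with the method and with the solvent?

What follows is electronic energy at ωB97M-V/def2-TZVP on geometries from B3LYP-D3(BJ)/def2-SVP in the gas phase wherever nothing else is named, with each barrier counted from the reactant at its lowest located minimum. The ring closure costs a 16.7 kcal/mol barrier in electronic energy above the reactant at its lowest located minimum at ωB97M-V/def2-TZVP//B3LYP-D3(BJ)/def2-SVP in the gas phase.

Now the starting point. A single molecule goes in. The path also has a minimum of its own at the reactant end, and I can start there. Counted from that point, the step has a 15.2 kcal/mol barrier in electronic energy above the minimum at the reactant end of the path at ωB97M-V/def2-TZVP//B3LYP-D3(BJ)/def2-SVP in the gas phase.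

Next I hold the structures and swap the method. Keeping the structures of the saddle point and of the minima on both sides as B3LYP-D3(BJ)/def2-SVP gave them, the barrier in electronic energy above the reactant at its lowest located minimum in the gas phase is 18.1 kcal/mol at B3LYP-D3(BJ)/def2-SVP, 17.2 kcal/mol at M06-2X/6-31G(d), 17.6 kcal/mol at M06-2X/def2-TZVP, 15.6 kcal/mol at PBE0-D3(BJ)/def2-SVP and 16.7 kcal/mol at ωB97M-V/def2-TZVP.

I take the shifts one at a time, each against the geometry's own method. Set against B3LYP-D3(BJ)/def2-SVP, M06-2X/6-31G(d)//B3LYP-D3(BJ)/def2-SVP moves the barrier, counted from the reactant at its lowest located minimum, by 0.9 kcal/mol, which counts as about the same, both in electronic energy in the gas phase. Then, set against B3LYP-D3(BJ)/def2-SVP, M06-2X/def2-TZVP//B3LYP-D3(BJ)/def2-SVP moves the barrier, counted from the reactant at its lowest located minimum, by 0.5 kcal/mol, which counts as about the same, both in electronic energy in the gas phase. And then, set against B3LYP-D3(BJ)/def2-SVP, PBE0-D3(BJ)/def2-SVP//B3LYP-D3(BJ)/def2-SVP lowers the barrier, counted from the reactant at its lowest located minimum, by 2.5 kcal/mol, both in electronic energy in the gas phase.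

Solvent comes last, with the same saddle point and two continuum models for each solvent. I begin with one pair: going from the gas phase to a conductor-like polarizable continuum model of toluene at B3LYP-D3(BJ)/def2-SVP, in electronic energy, lowers the barrier, counted from the reactant at its lowest located minimum, by 1.5 kcal/mol, and going from the gas phase to the SMD (solvation model based on density) continuum model of toluene at B3LYP-D3(BJ)/def2-SVP, in electronic energy, lowers the barrier, counted from the reactant at its lowest located minimum, by 2.0 kcal/mol. Now the other pair: going from the gas phase to a conductor-like polarizable continuum model of acetonitrile at B3LYP-D3(BJ)/def2-SVP, in electronic energy, lowers the barrier, counted from the reactant at its lowest located minimum, by 2.5 kcal/mol, and going from the gas phase to the SMD (solvation model based on density) continuum model of acetonitrile at B3LYP-D3(BJ)/def2-SVP, in electronic energy, lowers the barrier, counted from the reactant at its lowest located minimum, by 3.4 kcal/mol.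

Where does the step lead? It leads to the ring cation on the right of the drawing.

The ring closure has a reaction energy of -5.5 kcal/mol in electronic energy between the minima at the two ends of the path at B3LYP-D3(BJ)/def2-SVP in the gas phase.

The step also has a reaction energy of -8.0 kcal/mol in electronic energy between the minima at the two ends of the path at ωB97M-V/def2-TZVP//B3LYP-D3(BJ)/def2-SVP in the gas phase.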